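In `C[C:6]1=[CH:5][C@H:11]2[C:9](=O)[O:2][C@@H:10]1[CH:1]=[C:3]2C(F)(F)F>>C[c:6]1[cH:5][cH:11][c:3](C(F)(F)F)[cH:1][cH:10]1.O=[C:9]=[O:2]` the bonds that have to be broken are C11-C9 and C10-O2, and no two atoms that stand apart in the reactant become bonded. As drawn, from left to right, this step is a retro-Diels-Alder loss of carbon dioxide from the bicyclic adduct of a 2-pyrone and an alkyne. The reactant `C[C:6]1=[CH:5][C@H:11]2[C:9](=O)[O:2][C@@H:10]1[CH:1]=[C:3]2C(F)(F)F` is a cage of three six-membered rings that share two bridgehead carbons. Those bridgeheads are C10 and C11, and each bears one hydrogen. Three bridges of two atoms span them: the lactone unit of O2 and C9, with the carbonyl oxygen on C9; the alkene C5-C6, with a methyl group on C6; and the alkene C3-C1, with the trifluoromethyl group on C3. On the product side stand two molecules. One is `C[c:6]1[cH:5][cH:11][c:3](C(F)(F)F)[cH:1][cH:10]1`, a benzene ring built from C1, C3, C5, C6, C10 and C11, with the methyl and trifluoromethyl groups para to each other. The other is `O=[C:9]=[O:2]`, made of C9, O2 and the carbonyl oxygen. O2-C9 rises to a double bond. C11-C5, C11-C3, C6-C10 and C10-C1 each gain double-bond character. C5-C6 and C3-C1, drawn double in the reactant, are ring bonds of the benzene ring in the product. The comparison is of electronic energies in the gas phase; a reaction energy is the difference between the separate, relaxed molecules of the two sides; one set of geometries, optimised at B3LYP-D3(BJ)/def2-SVP, serves both levels. At B3LYP-D3(BJ)/def2-SVP this step's reaction energy is -47.0 kcal/mol; at B3LYP-D3(BJ)/def2-TZVP it is -52.5 kcal/mol; the shift is -5.5 kcal/mol. In this class, with 367 steps counted, the shift has a median of -5.2 kcal/mol, eight of ten from -6.1 kcal/mol to -4.8 kcal/mol; this step, one of those counted, lies inside that span. With a further step of this class in hand, take 5.2 kcal/mol off its reaction energy at B3LYP-D3(BJ)/def2-SVP to estimate the one at B3LYP-D3(BJ)/def2-TZVP, allowing 0.9 kcal/mol, as far as that span reaches from the median; the margin tells how well the one level can stand in for the other in this class, not how accurate either is. For this step the rule yields -47.0 kcal/mol less 5.2 kcal/mol, that is -52.2 kcal/mol, where B3LYP-D3(BJ)/def2-TZVP gives -52.5 kcal/mol, a gap of 0.3 kcal/mol, inside the margin. On the same geometries the more reliable ωB97M-V/def2-TZVP gives this step a reaction energy of -43.6 kcal/mol.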